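How high is the barrier of this step, when one saddle point seems to come with so many numbers?

Let us begin with the drawing and take the numbers one at a time: `Cl[C:6](=[CH2:9])[CH:8]=[O:1].CC(C)O[CH:5]=[C:2](C)C>>CC(C)O[C@@H:5]1[O:1][CH:8]=[C:6](Cl)[CH2:9][C:2]1(C)C`. In `[CH2:9]=[C:6](Cl)[CH:8]=[O:1]` the chlorine sits on C6, and C6 also carries the methylene end C9 and the aldehyde carbon C8 with its oxygen O1. In `C[C:2](C)=[CH:5]OC(C)C` the isopropoxy group sits on C5, while C2, at the other end of the double bond, carries two methyl groups. C9-C2 forms, O1-C5 forms, and a six-membered ring closes in `CC(C)O[C@@H]1OC=C(Cl)CC1(C)C`.

The step drawn here, read from left to right, is a hetero-Diels-Alder reaction of a heterodiene with an alkene.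

The forecaster reasoned that the carbonyl group and the chlorine would lower the accepting orbital of the aldehyde. It reasoned that the alkoxy group would raise the donating orbital of the enol ether and put electron density on C2. The forecaster thought this match should ease the barrier; it expected the two methyl groups on C2 to work against that at the forming C9-C2 bond. The forecaster reasoned that turning two pi bonds into two sigma bonds in a six-membered ring should release energy; it expected the quaternary carbon at C2 to make that release less than an unsubstituted adduct would give.

Now we need one convention for everything that comes: energies are given in electronic energy at ωB97M-V/def2-TZVP//B3LYP-D3(BJ)/def2-SVP in the gas phase and a barrier is counted from the separated molecules, unless something else is named. The transition state computed for this step is the exo one.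

The calculation finds a barrier of 14.3 kcal/mol in electronic energy above the separated molecules at ωB97M-V/def2-TZVP//B3LYP-D3(BJ)/def2-SVP in the gas phase. The blind forecast of 16.0 kcal/mol for the barrier in electronic energy above the separated molecules at ωB97M-V/def2-TZVP//B3LYP-D3(BJ)/def2-SVP in the gas phase proved 1.7 kcal/mol too high, which counts as a hit.

Keep that same saddle point in mind, because from here on only the kind of energy changes. The first entry in the series is a barrier of 16.3 kcal/mol in electronic energy with zero-point energy above the separated molecules at ωB97M-V/def2-TZVP//B3LYP-D3(BJ)/def2-SVP in the gas phase. Then comes a barrier of 15.6 kcal/mol in enthalpy above the separated molecules at ωB97M-V/def2-TZVP//B3LYP-D3(BJ)/def2-SVP in the gas phase.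

The free energy of activation is the free-energy difference between the transition state and the separated reactants, the quantity that goes into a rate expression.

The saddle point stands at a barrier of 30.1 kcal/mol in free energy (harmonic, 1 atm) above the separated molecules at ωB97M-V/def2-TZVP//B3LYP-D3(BJ)/def2-SVP in the gas phase. Treating the low modes separately gives a barrier of 30.5 kcal/mol in free energy (low modes after Grimme, 1 atm) above the separated molecules at ωB97M-V/def2-TZVP//B3LYP-D3(BJ)/def2-SVP in the gas phase. Changing the standard state gives a barrier of 28.2 kcal/mol in free energy (harmonic, 1 M) above the separated molecules at ωB97M-V/def2-TZVP//B3LYP-D3(BJ)/def2-SVP in the gas phase. The same change with the low-mode treatment leaves a barrier of 28.6 kcal/mol in free energy (low modes after Grimme, 1 M) above the separated molecules at ωB97M-V/def2-TZVP//B3LYP-D3(BJ)/def2-SVP in the gas phase.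

So much for the climb; now for where the step leads. The path ends at a -32.1 kcal/mol reaction energy in electronic energy between the minima at the two ends of the path at ωB97M-V/def2-TZVP//B3LYP-D3(BJ)/def2-SVP in the gas phase. The same path has a -28.0 kcal/mol reaction energy in electronic energy between the minima at the two ends of the path at B3LYP-D3(BJ)/def2-SVP in the gas phase. The separated species show a -37.9 kcal/mol reaction energy in electronic energy between the separate, relaxed molecules of the two sides at ωB97M-V/def2-TZVP//B3LYP-D3(BJ)/def2-SVP in the gas phase. The blind forecast of -22.0 kcal/mol for the reaction energy in electronic energy between the separate, relaxed molecules of the two sides at ωB97M-V/def2-TZVP//B3LYP-D3(BJ)/def2-SVP in the gas phase proved 15.9 kcal/mol too high.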